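What happens, bond by bond, in the step `C[Si](C)(C)C[SiH2:4][C:1](C)=[O:8]>>C[Si](C)(C)C[SiH2:4][O:8][C:1]C`? Si4-O8 forms and Si4-C1 breaks, and C1-O8 drops to a single bond. As drawn, from left to right, this step is a 1,2-shift of silicon from carbon to oxygen in an acylsilane. On the left stands the acylsilane `C[C:1](=[O:8])[SiH2:4]C[Si](C)(C)C`. Its C1 is a carbonyl carbon with three partners: a methyl group, O8 through a double bond and Si4 through a single bond. Si4 carries two hydrogens and a methylene group, and that methylene carbon is bonded to a second silicon bearing three methyl groups. On the right stands `C[C:1][O:8][SiH2:4]C[Si](C)(C)C`, a siloxycarbene. Its C1 has two bonds, one to the methyl group and one to O8, and it bears no hydrogen. O8 has two partners here, C1 and Si4, and links the two. Si4 passes from C1 to O8. One molecule stands on each side, built from the same atoms, and neither side has a ring or a formal charge.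

Reaction energies are differences between the reactant and the product, each at its lowest located minimum; both levels are run on one set of geometries, from B3LYP-D3(BJ)/def2-SVP; electronic energies in the gas phase are used throughout. This step's reaction energy is 32.7 kcal/mol at B3LYP-D3(BJ)/def2-SVP and 25.7 kcal/mol at ωB97M-V/def2-TZVP: a shift of -7.0 kcal/mol. Over 105 counted steps of this class, the median shift is -6.6 kcal/mol and eight of ten fall between -6.9 kcal/mol and -6.3 kcal/mol; this step, one of those counted, lies under that span. Given a further step of the class, the class's rule gives its reaction energy at ωB97M-V/def2-TZVP as the one at B3LYP-D3(BJ)/def2-SVP less 6.6 kcal/mol, usually to within 0.3 kcal/mol, that span's farthest reach from its median; it is the shift's spread that the margin measures: how near either level comes to the true value is another matter. On this step: 32.7 kcal/mol less 6.6 kcal/mol gives 26.1 kcal/mol, against 25.7 kcal/mol at ωB97M-V/def2-TZVP, 0.4 kcal/mol away, outside the margin.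

How often such an estimate holds was counted on some computed cases of the class; for further cases it may hold less often.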